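Start at the reactant end of the path, where every bond stands as drawn on the left of this scheme: `C[S@@:7](=O)CC#N.C1CC1[C:9](=[O:8])[O:3][OH:4]>>C[S@@:7](=O)(CC#N)=[O:4].C1CC1[C:9]([OH:8])=[O:3]`. As drawn, from left to right, this step is an oxidation of a sulfoxide to a sulfone by a peracid. The barrier is computed for the neutral sulfoxide and the neutral peracid in the gas phase, so it gives no rate, and this step alone does not show how a sulfoxide compares with its sulfide.

In `C[S@@:7](=O)CC#N`, S7 carries a methyl group, a cyanomethyl group and one oxygen atom. In `C1CC1[C:9](=[O:8])[O:3][OH:4]`, C9 stands on a three-membered carbon ring and bears O8 as its carbonyl oxygen, and O3 as the start of a chain that runs on to O4 and ends in H4. On the right of the arrow, in `C[S@@:7](=O)(CC#N)=[O:4]`, S7 carries O4 beside the oxygen it had. In `C1CC1[C:9]([OH:8])=[O:3]`, C9 bears O3 as its carbonyl oxygen and O8 with the former H4 as its hydroxyl group. Reading across, S7-O4 and H4-O8 form, while O4-H4 and O4-O3 break. C9-O8 drops to a single bond and O3-C9 rises to a double bond. Of the bonds that form or break, three touch O4. The methyl group, the cyano group and the three-membered ring stand unchanged on both sides.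

Now the path itself. Unless something else is named, an energy here is an electronic energy at B3LYP-D3(BJ)/def2-SVP in the gas phase and a barrier is counted from the complex of the two partners. By bond order is meant the Wiberg bond order in the IAO basis, by charge the IAO charge. Look at the pair S7 and O4, and at H4 with its two oxygens O4 and O8: the point at 2% of the stretch of the path in which the bonds change has an electronic energy at B3LYP-D3(BJ)/def2-SVP in the gas phase of 6.8 kcal/mol above the complex of the two partners, with 2.44 Å for S7-O4 (bond order 0.07), 1.71 Å for H4-O8 (0.11), 1.00 Å for O4-H4 (0.73), 1.45 Å for O4-O3 (0.91).

Where does the transition state lie? The transition state is reached at 49% of the stretch of the path in which the bonds change. The climb to it comes out as a barrier that comes to 16.5 kcal/mol above the complex of the two partners, in electronic energy at B3LYP-D3(BJ)/def2-SVP in the gas phase. Beside that stands a barrier that comes to 25.1 kcal/mol above the complex of the two partners, in electronic energy at ωB97M-V/def2-TZVP//B3LYP-D3(BJ)/def2-SVP in the gas phase.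

How far have the four forming and breaking bonds changed at that point? At the transition state the four forming and breaking bonds stand, on average, at 29% of their change in bond order; under 40% counts as early and over 60% as late, so it is early; the per cent of the stretch measures something else, the place on the way.

Which bond has come further at the transition state, O4-O3 or each of the other three? At the transition state, S7-O4 is less advanced than O4-O3. O4-O3 is further along than H4-O8 at the transition state, and at the transition state, O4-O3 is further along than O4-H4.

Do the bonds change together or one after the other? Along the path S7-O4 lags behind O4-O3. Along the path O4-H4 lags behind O4-O3, and along the path O4-O3 changes before H4-O8. Along the path the bonds change in one stage.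

And how do the two bonds at H4 stand to each other? Along the path H4-O8 and O4-H4 change together, and H4-O8 and O4-H4 are about equally far along at the transition state at the saddle point's place on the path.

Beyond the transition state, H4-O8 and O4-H4 are the bonds to look at: the point at 76% of the stretch of the path in which the bonds change has an electronic energy at B3LYP-D3(BJ)/def2-SVP in the gas phase of 10.4 kcal/mol above the complex of the two partners, with 1.81 Å for S7-O4 (bond order 0.68), 1.42 Å for H4-O8 (0.31), 1.13 Å for O4-H4 (0.55), 2.09 Å for O4-O3 (0.20).

From the point at 76% of that stretch the energy has 73.3 kcal/mol yet to fall to the minimum at the product end of the path. The calculation gives a reaction energy that comes to -62.9 kcal/mol between the minima at the two ends of the path, in electronic energy at B3LYP-D3(BJ)/def2-SVP in the gas phase. A basis as small as def2-SVP describes oxidised sulfur poorly. On the same geometries the more reliable ωB97M-V/def2-TZVP gives this step a reaction energy of -76.8 kcal/mol.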